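How high is the barrier for `CS[C:5](=[S:4])[O:8][C@H:2](C(C)=O)[CH2:3]C(C)C>>CS[C:5]([SH:4])=[O:8].CC(=O)/[CH:2]=[CH:3]\C(C)C`, and what does its transition state look like?

Let us start where somebody holding only these structures would start. The forecaster pictured S4 reaching over to take H3 from C3 in one motion as C2-O8 stretched and broke.

The step drawn here, read from left to right, is a Chugaev elimination.

Before we go on, read the drawing with me. In the reactant, C2 carries the acetyl group, a hydrogen, C3 and O8. O8 is joined to C5, and C5 carries S4 as a thiocarbonyl sulfur and also a methylthio group. C3 carries H3, a second hydrogen and an isopropyl group. Going across the arrow, H3-S4 forms, and H3-C3 and C2-O8 break. C3-C2 rises to a double bond, O8-C5 rises to a double bond and C5-S4 drops to a single bond. One product keeps the methylthio group on C5, now beside a carbonyl oxygen and a thiol sulfur. The other product has the acetyl group on C2 and the isopropyl group on C3, across the new double bond. The reacting atoms S4, C5, O8, C2, C3 and H3 form a ring of six atoms at the transition state.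

Now back to the forecaster's reasoning on the height of the barrier. The forecaster reasoned that C2 would take on partial positive character as O8 left, and that the acetyl group would resist this and raise the barrier somewhat. It argued that conjugation of the new double bond with the carbonyl should offset part of that penalty. It also reasoned that a ring of partial bonds would have to be organised, and that a hydrogen would have to travel a fairly long way. The forecaster judged that these demands would fix the height of the barrier.

On the shape of the saddle point, the forecaster pictured a roughly balanced structure. It expected C2-O8 to be clearly stretched and H3-S4 to be largely formed already. The hydrogen should stand somewhat past the midpoint toward S4. The forecaster concluded that the transition state would be central.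

Good, let us go to the calculation, where what follows is free energy (low modes after Grimme, 1 M) at ωB97M-V/def2-TZVP on geometries from B3LYP-D3(BJ)/def2-SVP in the gas phase wherever nothing else is named, with each barrier counted from the minimum at the reactant end of the path. The height of the climb comes out like this: on the geometries optimised at B3LYP-D3(BJ)/def2-SVP, the saddle point's and those of the minima on both sides, the barrier in free energy (low modes after Grimme, 1 M) above the minimum at the reactant end of the path in the gas phase comes to 32.2 kcal/mol at B3LYP-D3(BJ)/def2-SVP, 40.4 kcal/mol at M06-2X/6-311+G(d,p), 35.4 kcal/mol at PBE0-D3(BJ)/def2-TZVP, 38.4 kcal/mol at ωB97X-D/6-311+G(d,p) and 40.1 kcal/mol at ωB97M-V/def2-TZVP. The blind forecast of 33.0 kcal/mol for the barrier in free energy (low modes after Grimme, 1 M) above the minimum at the reactant end of the path at ωB97M-V/def2-TZVP//B3LYP-D3(BJ)/def2-SVP in the gas phase came out 7.1 kcal/mol too low.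

For the two ends of the path, the calculation has a -1.6 kcal/mol reaction energy in free energy (low modes after Grimme, 1 M) between the minima at the two ends of the path at ωB97M-V/def2-TZVP//B3LYP-D3(BJ)/def2-SVP in the gas phase. What of a surrounding medium? Going from the gas phase to the SMD (solvation model based on density) continuum model of toluene at B3LYP-D3(BJ)/def2-SVP, in electronic energy, moves the barrier, counted from the reactant at its lowest located minimum, by 0.1 kcal/mol, which counts as about the same. Going from the gas phase to the SMD (solvation model based on density) continuum model of acetonitrile at B3LYP-D3(BJ)/def2-SVP, in electronic energy, lowers the barrier, counted from the reactant at its lowest located minimum, by 1.1 kcal/mol.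

Now the saddle point, which has a single imaginary frequency of 369i cm-1. The path runs in one stage. Its ring has an angle H3-C3-C2-O8 of -20° at the transition state.

Let us go through the bonds one at a time. For the hydrogen's old bond, the reactant end gives an H3-C3 distance of 1.10 Å at the reactant end of the path, and the saddle point gives an H3-C3 distance of 1.19 Å at the transition state. The same two places on the path give a C2-O8 distance of 1.44 Å at the reactant end of the path and a C2-O8 distance of 2.04 Å at the transition state. The forecast of 2.05 Å for C2-O8 came out 0.01 Å too long, which counts as a hit.

For the new bond, the path ends with an H3-S4 distance of 1.35 Å at the product end of the path, and the saddle point has an H3-S4 distance of 1.92 Å at the transition state. The forecast of 1.65 Å for H3-S4 came out 0.27 Å too short.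

Distances are one way of looking at the structure, and electrons are another. Here the bond orders are of Wiberg's kind, in the IAO basis and the charges are IAO charges, at B3LYP-D3(BJ)/def2-SVP. On O8 the calculation has -0.31 e on O8 at the reactant end of the path and then -0.42 e on O8 at the transition state. H3 goes with 0.13 e on H3 at the reactant end of the path and then 0.17 e on H3 at the transition state.

The three bonds that form or break appear at the saddle point as H3-S4 with a bond order of 0.23, H3-C3 with a bond order of 0.66 and C2-O8 with a bond order of 0.34. The remaining three bonds of the ring show C3-C2 with a bond order of 1.26, O8-C5 with a bond order of 1.44 and C5-S4 with a bond order of 1.34.

The imaginary mode tells us which atoms are moving at the top of the climb. C2-O8 makes up 45% of the stretching of the three forming and breaking bonds in the imaginary mode. H3-S4 makes up 41% of the stretching of the three forming and breaking bonds in the imaginary mode. H3-C3 makes up 14% of the stretching of the three forming and breaking bonds in the imaginary mode.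

As for the sequence of events, along the path C2-O8 changes before H3-C3, and along the path H3-S4 lags behind C2-O8.

That leaves your question on the look of the transition state, which comes down to how far each bond has travelled. C2-O8 has covered 62% of the way to its product bond order at the transition state. H3-C3 has covered 30% of the way to its product bond order. H3-S4 has covered 23% of the way to its product bond order. The three forming and breaking bonds have made 38% of their change in bond order on average. The blind forecast that the transition state would be central does not hold: the transition state is early.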